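Notes to self on the nitrogen shift in `C#CCNC=O`. What the forecaster could see: the two drawn structures, the list of bonds that change, and the method and medium. What it could not see: any number from the calculation.

The whole step is `O=C[NH:8][CH2:1][C:3]#[CH:6]>>O=C[NH:8][CH:6]=[C:3]=[CH2:1]`. Reading the drawing: N8 carries the formyl group on both sides. In the reactant N8 is bonded to the methylene carbon C1, C1 to C3, and C3 is triply bonded to the terminal carbon C6. In the product N8 is bonded to C6, and C3 holds two cumulated double bonds. So N8-C6 forms and N8-C1 breaks. The reacting atoms N8, C1, C3 and C6 form a ring of four atoms at the saddle point.

Now the forecast. The forecaster reasoned that a single atom shifting between the two outer carbons of a three-carbon unsaturated unit is electronically disfavoured. It reasoned that the nitrogen lone pair is shared with the neighbouring carbonyl group, so the nitrogen should be a poor nucleophile toward the terminal carbon. The forecaster argued that these two handicaps should make the barrier very high. The forecaster pictured the nitrogen partly bonded to both outer carbons at once, and it expected both partial bonds to be strongly stretched. It guessed that the breaking bond would stay shorter than the forming one. The forecaster thought that bond making and bond breaking should be about evenly balanced, and that the product should be close in energy to the reactant. The forecaster concluded that the transition state should be central.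

Then the calculation, geometry to begin with. The reference values are N8-C1 at 1.45 Å in the reactant as the data set optimised it and N8-C6 at 1.40 Å in the product as the data set optimised it. The calculation gives 1.53 Å for N8-C6 and 1.58 Å for N8-C1 at the transition state.

For the electronic side I need a definition: the bond orders are of Wiberg's kind, in the IAO basis and the charges are IAO charges, at B3LYP-D3(BJ)/def2-SVP on the data set's geometries. On how far each bond has come: N8-C6 has made 80% of its change in bond order at the transition state, and N8-C1 has made 16% of its change in bond order. These figures put bond making well ahead of bond breaking, against the forecaster's guess of a roughly even balance. The average is the number to keep beside them: the two forming and breaking bonds have made 48% of their change in bond order on average.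

Energies next, with the convention noted once: unless something else is named, an energy here is an electronic energy at ωB97X-D3/def2-TZVP in the gas phase, and a barrier is counted from the reactant as the data set optimised it. The energies at ωB97X-D3/def2-TZVP are those of the data set of Grambow, Pattanaik and Green; the set checked that the motion of the imaginary mode fits the bonds that change and reports no path followed down from the saddle point; bond orders, charges and any energy named at B3LYP-D3(BJ)/def2-SVP are ours, on the data set's geometries. The calculation gives a barrier of 76.2 kcal/mol in electronic energy at ωB97X-D3/def2-TZVP in the gas phase (above the reactant as the data set optimised it). Between the two sides it gives a reaction energy of -2.1 kcal/mol in electronic energy at ωB97X-D3/def2-TZVP in the gas phase (between the two sides as the data set optimised them). For the back reaction it gives a 78.3 kcal/mol reverse barrier in electronic energy at ωB97X-D3/def2-TZVP in the gas phase (above the product as the data set optimised it).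

Verdicts, item by item. On the height: the blind forecast of 62.0 kcal/mol for the barrier in electronic energy at ωB97X-D3/def2-TZVP in the gas phase (above the reactant as the data set optimised it) came out 14.2 kcal/mol too low. On the forming bond: the blind forecast of 2.12 Å for N8-C6 at the transition state came out 0.59 Å too long. On the breaking bond: the forecast of 2.05 Å for N8-C1 came out 0.47 Å too long. On where the saddle point stands: the blind forecast that the transition state would be central holds: this is a central transition state.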